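Methylsulfonyl member: `[CH2:6]=[O+:3][O-:4].CS(=O)(=O)[C:7](C)=[CH2:9]>>CS(=O)(=O)[C:7]1(C)[CH2:6][O:3][O:4][CH2:9]1`

Acetyl member: `[CH2:6]=[O+:3][O-:4].CC(=O)[C:7](C)=[CH2:9]>>CC(=O)[C:7]1(C)[CH2:6][O:3][O:4][CH2:9]1`

The two reactions shown share their class: either one, taken from left to right as drawn, is a 1,3-dipolar cycloaddition of a carbonyl oxide to an alkene.

Same in both members: the carbonyl oxide `[CH2:6]=[O+:3][O-:4]`, and an alkene partner with a methylene end and a methyl group on its inner carbon. Reading the left-hand side by labels, the carbonyl oxide has C6 double-bonded to O3, with the positive formal charge on O3 and the negative one on O4, and the alkene has C7 double-bonded to C9. The right-hand side is a single uncharged molecule, a five-membered ring with two neighbouring oxygens: `C[C:7]1(S(C)(=O)=O)[CH2:6][O:3][O:4][CH2:9]1` for the methylsulfonyl member, `CC(=O)[C:7]1(C)[CH2:6][O:3][O:4][CH2:9]1` for the acetyl member. Going round it, the ring runs C7, C6, O3, O4, C9 and closes on C7. Bond changes, the same for both members: C6-C7 forms and O4-C9 forms; C6-O3 drops to a single bond and C7-C9 drops to a single bond; the formal charges on O3 and O4 are gone. The one group that changes is the substituent on C7: methylsulfonyl, attached through its sulfur, in the methylsulfonyl member, and acetyl, attached through its carbonyl carbon, in the acetyl member. On either side of the reaction it sits directly on C7, an atom whose bonds change.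

The structures of reactants and products were optimised once, at B3LYP-D3(BJ)/def2-SVP, and both levels use them; the reaction energies compared are electronic ones, for the gas phase; lower means more negative or less positive, and a lower member is named only where the two differ by more than 1.0 kcal/mol; right-hand side less left-hand side, taken between the separate, relaxed molecules of the two sides: that is either member's reaction energy. The reaction energies at M06-2X/def2-TZVP are -70.7 kcal/mol (the methylsulfonyl member) and -66.9 kcal/mol (the acetyl member): a difference of 3.8 kcal/mol, and the methylsulfonyl member lies lower. Taken at ωB97M-V/def2-TZVP, the reaction energy is -70.3 kcal/mol in the methylsulfonyl member's case and -66.8 kcal/mol in the acetyl member's; the difference comes to 3.5 kcal/mol, and the lower value belongs to the methylsulfonyl member. On paper, the acetyl member's reaction forwards and the methylsulfonyl member's backwards add up to an exchange, whose energy is the acetyl member's reaction energy less the methylsulfonyl member's. Between M06-2X/def2-TZVP and ωB97M-V/def2-TZVP the shifts in reaction energy are +0.4 kcal/mol for the methylsulfonyl member, +0.1 kcal/mol for the acetyl member: the difference goes from +3.8 kcal/mol to +3.5 kcal/mol, a change of 0.3 kcal/mol. Within the class (196 counted pairs from 175 reactions), a reaction energy shifts by 0.3 kcal/mol in the median, a difference by 0.3 kcal/mol (sizes only); eight in ten differences change by 0.5 kcal/mol at most; of 128 pairs with a lower member at M06-2X/def2-TZVP, that member is still the lower at ωB97M-V/def2-TZVP in 121, the other one in none, and the call is too close in 7; this pair was itself counted. On a further pair from this class, carry the difference at M06-2X/def2-TZVP over unchanged; eight times out of ten the difference at ωB97M-V/def2-TZVP lies within 0.5 kcal/mol of that; the ranking is kept in 121 of 128 ranked pairs; single reaction energies are shifted no more than differences in this class: 0.3 kcal/mol against 0.3 kcal/mol in the median; the accuracy of either level is not what these counts test. Carried over unchanged, this pair's difference would be off by 0.3 kcal/mol, within the 0.5 kcal/mol allowed; and the methylsulfonyl member keeps the lower reaction energy from M06-2X/def2-TZVP to ωB97M-V/def2-TZVP.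

How often such an estimate holds was counted on some computed cases of the class; for further cases it may hold less often.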